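The path starts at its reactant end, before any bond has started to change, with two molecules side by side, and the step as drawn is `C/[C:9](C1OCCO1)=[S+:3]\[O-:2].C[CH:5]=[CH2:6]>>C[C@@:9]1(C2OCCO2)[S:3][O:2][C@@H:5](C)[CH2:6]1`. The step drawn here, read from left to right, is a 1,3-dipolar cycloaddition of a sulfine (a thiocarbonyl oxide) to an alkene.

One partner, `C/[C:9](=[S+:3]\[O-:2])C1OCCO1`, is the sulfine. Its reacting unit runs through three atoms, C9, S3 and O2. C9 is drawn with a double bond to S3, and S3 with a single bond to O2; S3 bears a formal positive charge and O2 a formal negative charge. O2 is terminal, bonded to S3 alone, and S3 carries no further group. All the substitution of this unit stands on C9, which bears a methyl group and a dioxolane ring. That ring has five members, three carbons and two oxygens. It is attached to C9 through its carbon between the two ring oxygens, so both of these oxygens stand two bonds away from C9.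

The other partner, `[CH2:6]=[CH:5]C`, is propene. Its double bond joins C5 and C6. C5 carries a methyl group and one hydrogen. C6 is the methylene end, with two hydrogens and no carbon group.

The product is `C[C@H:5]1[CH2:6][C@:9](C)(C2OCCO2)[S:3][O:2]1`. Two bonds form: C9-C6 and O2-C5. The carbon end of the sulfine unit thus joins the methylene end of propene, and the oxygen end joins the carbon that bears the methyl group. C9-S3 drops to a single bond, and C6-C5 drops to a single bond. Every atom pair joined in the reactants remains joined in the product, S3 and O2 among them, and the formal charges on those two atoms are absent from the product as drawn.

The product holds a new five-membered ring, which runs from C9 through S3, O2, C5 and C6 and back to C9. C9 keeps its methyl group and its dioxolane ring, C5 keeps its methyl group and its hydrogen, and C6 is now a ring methylene. Both C9 and C5 are stereocentres as drawn.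

Between these two ends lies the saddle point, where the reacting atoms form a ring of five atoms. The calculation has this transition state as exo.

Energies are electronic, at B3LYP-D3(BJ)/def2-SVP in the gas phase, counted from the complex of the two partners; how far a bond has come means the share made of its change in Wiberg bond order between the path's two ends. 18.5 kcal/mol is the barrier, -38.5 kcal/mol the reaction energy. The saddle point has C9-C6 at 2.15 Å (bond order 0.41) and O2-C5 at 2.29 Å (bond order 0.28). At the saddle point the two forming bonds have come 36% of their way on the mean; its class, 299 steps computed alike, has a median of 37%, with eight of ten from 33% to 39%: this step lies inside that span. Cut in two at their median reaction energy, -30.6 kcal/mol, these steps part so: the more downhill half has its saddle points at a median of 36%, the other half at 38%: in this class the bonds have come less far at the saddle points of the more downhill steps; this step is of the more downhill half. The 87 classes computed alike, cut in three by their median reaction energies: in the most downhill third (-107.9 kcal/mol to -31.5 kcal/mol) the classes' saddle points lie at a median of 27%, in the middle third at 39%, in the third at the uphill end (-9.5 kcal/mol to +39.7 kcal/mol) at 51%; this step's class, at -30.6 kcal/mol, is of the middle third; for related steps textbooks know this direction, the more downhill the earlier the saddle point, as the Hammond postulate. Eight of ten or more of the steps of this step's class keep within 4 points of its median; allow for as much on a next step of the class; less far the more downhill that next step is. The def2-SVP basis is too small for the bonds of oxidised sulfur. With the geometries unchanged, a better level, ωB97M-V/def2-TZVP, gives this step a barrier of 26.7 kcal/mol and a reaction energy of -33.6 kcal/mol. At ωB97M-V/def2-TZVP the median reaction energy for this step's class would be about -27 kcal/mol in place of -30.6 kcal/mol.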